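In `CC(=O)c1cccc[c:1]1[O:8]/[C:7](C)=[N:3]/C>>CC(=O)c1cccc[c:1]1[N:3](C)[C:7](C)=[O:8]` C1-N3 forms. In the same step C1-O8 breaks. The step drawn here, read from left to right, is a Chapman rearrangement.

Getting the atoms straight for later. One molecule goes in and one comes out: same atoms, new connections, no partner, and neither side carries a formal charge. The left side is an aryl imidate. C1 is a carbon of a six-membered benzene ring and holds O8. O8 links that ring to C7. C7 bears a methyl group and is double-bonded to N3, and N3 bears a methyl group of its own. Read along the chain, the order is C1, O8, C7, N3, so the two atoms of the new bond sit at the ends of a four-atom chain, with O8 and C7 between them. The ring carbon next to C1 carries an acetyl group, and none of the bonds of that ketone changes. The other four ring carbons bear hydrogen. The benzene ring is the only ring on either side, so no ring forms or opens. The bonds inside the chain change order as well: O8-C7 rises to a double bond and C7-N3 drops to a single bond. The product is a tertiary amide: N3 now bears the ring at C1, its methyl group and C7, and C7 holds O8 as a carbonyl oxygen beside its methyl group.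

Counted from the reactant at its lowest located minimum: electronic energies, gas phase, geometries from B3LYP-D3(BJ)/def2-SVP throughout. This step's barrier reads 32.3 kcal/mol at B3LYP-D3(BJ)/def2-SVP and 32.6 kcal/mol at ωB97M-V/def2-TZVP, a move by +0.3 kcal/mol. That move has a median of +0.3 kcal/mol in its class (102 steps computed alike) and runs from -0.8 kcal/mol to +1.2 kcal/mol in eight of ten: this step lies inside that span. The class's median move, +0.3 kcal/mol, is small: what counts on a next step of this class computed alike is the allowance: the barrier at B3LYP-D3(BJ)/def2-SVP with the median added came within 1.1 kcal/mol of the barrier at ωB97M-V/def2-TZVP in eight of ten or more of these steps. Held against this step: the sum, 32.6 kcal/mol, lies 0.0 kcal/mol from the barrier at ωB97M-V/def2-TZVP, 32.6 kcal/mol: inside the allowance.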